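`COC(=O)C[N:2]=[N+:5]=[N-:3].CO/[CH:9]=[CH:6]/C>>COC(=O)C[N:2]1[N:5]=[N:3][C@H:6](C)[C@H:9]1OC`

`COC(=O)C[N:2]=[N+:5]=[N-:3].C/[CH:9]=[CH:6]/C>>COC(=O)C[N:2]1[N:5]=[N:3][C@H:6](C)[C@H:9]1C`

As drawn, from left to right, either reaction is a 1,3-dipolar cycloaddition of an azide to an alkene.

One group separates the two cases: the substituent on C9 is a methoxy group in the methoxy member and a methyl group in the methyl member. C9 is one of the two alkene carbons and a reacting atom, and the changed group stands directly on it. In the methoxy member an oxygen atom is bonded to C9; in the methyl member a carbon atom occupies that place. The other alkene carbon, C6, carries a methyl group in both members. The azide is the same molecule in both: a chain of three nitrogen atoms, N2, N5 and N3, with N2 bonded to a methylene carbon. That methylene carbon bears a methyl ester group, which lies further off from the reacting atoms. The bond changes are also common to both members. N2-C9 forms and N3-C6 forms. C9-C6 drops to a single bond, and N2-N5 drops to a single bond. As drawn, no bond breaks outright. Each product is a ring of five atoms, N2, N5, N3, C6 and C9, in which a double bond joins N5 and N3 and every substituent of the starting molecules remains in place.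

Either member's barrier starts from the separated molecules; every barrier below is an electronic energy in the gas phase; the geometries come from B3LYP-D3(BJ)/def2-SVP for both levels; at 1.0 kcal/mol or less a gap counts as too close to call.

The barriers at M06-2X/def2-TZVP are 21.4 kcal/mol for the methoxy member and 22.9 kcal/mol for the methyl member: the methoxy member has the lower barrier, by 1.5 kcal/mol.

The methoxy member's barrier stands at 18.5 kcal/mol and the methyl member's at 20.3 kcal/mol at ωB97M-V/def2-TZVP; the methoxy member's is the lower by 1.8 kcal/mol.

From M06-2X/def2-TZVP to ωB97M-V/def2-TZVP the methoxy member's barrier moves by -2.9 kcal/mol and the methyl member's by -2.6 kcal/mol; the gap between the two, counted as the methyl member's barrier less the methoxy member's, changes from +1.5 kcal/mol to +1.8 kcal/mol, by 0.3 kcal/mol.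

Across 648 counted pairs of 640 reactions in this class, 2.3 kcal/mol is the median size of a barrier's move and 0.2 kcal/mol that of a gap's; eight of ten gaps move by 0.4 kcal/mol or less; of the 374 pairs whose gap is called at M06-2X/def2-TZVP, the order at ωB97M-V/def2-TZVP is the same in 353, the reverse in none and too close to call in 21; the count takes in this pair too.

Where a further pair of the class comes in, the gap at ωB97M-V/def2-TZVP is estimated as the gap at M06-2X/def2-TZVP, plus or minus 0.4 kcal/mol in eight cases of ten; a single barrier is another matter: its median move, 2.3 kcal/mol, is at least twice the gap's, 0.2 kcal/mol; none of these numbers says how accurate either level is.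

For this pair the gap's move is 0.3 kcal/mol: within the 0.4 kcal/mol that covers eight cases of ten; the pair's order holds: the methoxy member has the lower barrier at M06-2X/def2-TZVP and at ωB97M-V/def2-TZVP.

How often such an estimate holds was counted on some computed cases of the class; for further cases it may hold less often.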